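The bonds to be made and broken can be read off `FC(F)(F)c1cccc([S@H+:2][SiH2-:9])c1>>FC(F)(F)c1cccc([S:2][SiH3:9])c1`: Si9-H2 forms and S2-H2 breaks. As drawn, from left to right, this step is a shift of a hydrogen from sulfur to silicon in the Lewis adduct of a silylene with a single thiol molecule, the second half of the insertion into the S-H bond, computed in the gas phase. The reactant, `FC(F)(F)c1cccc([SH+:2][SiH2-:9])c1`, is a benzene ring with two substituents, a trifluoromethyl group and the sulfur atom S2, placed meta to each other. S2 has three partners as drawn: a ring carbon, H2 and Si9. It bears a formal positive charge, and with three different groups on it, it is drawn with a defined configuration. Si9 is bonded to S2 and to two hydrogens of its own, and it bears a formal negative charge. The molecule as a whole is neutral, with the two opposite charges on neighbouring atoms. H2 and Si9 are both attached to S2, so the hydrogen shifts between two directly bonded atoms. In the product, `FC(F)(F)c1cccc([S:2][SiH3:9])c1`, S2 bears the ring carbon and Si9 alone, Si9 bears three hydrogens, the former H2 among them, and neither atom carries a formal charge. Counted from the reactant at its lowest located minimum: electronic energies, gas phase, geometries from B3LYP-D3(BJ)/def2-SVP throughout. Between M06-2X/def2-TZVP and ωB97M-V/def2-TZVP this step's barrier moves by +1.2 kcal/mol: from 15.4 kcal/mol to 16.6 kcal/mol. Computed alike, 141 steps of its class show a median move of +1.0 kcal/mol; eight of ten of those steps lie between +0.7 kcal/mol and +1.3 kcal/mol: this step lies inside that span. For a next step computed alike, put the ωB97M-V/def2-TZVP barrier at the M06-2X/def2-TZVP barrier plus the class's median, allowance 0.3 kcal/mol: eight of ten or more of the counted steps lay inside. Before anything is added, this step's two barriers stand 1.2 kcal/mol apart; after the median is added the sum, 16.4 kcal/mol, stands 0.2 kcal/mol away, within the allowance. This step belongs to the 141 steps counted.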